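`c1c(F)ccc(C2=NN([C@H](c3ccc(c(OC[CH:1]=[CH2:7])[c:4]3)OC)O2)C(C)=O)c1`

How high is the barrier for joining C4 to C1 in the reaction `c1c(F)ccc(C2=NN([C@H](c3ccc(c(OC[CH:1]=[CH2:7])[c:4]3)OC)O2)C(C)=O)c1>>c1cc(C2=NN(C(C)=O)[C@@H](O2)c2ccc(OC)c3[c:4]2[C@@H:1](CO3)[CH2:7])ccc1F`? In the reactant, C4 is a carbon of the benzene ring that carries no hydrogen and is drawn with an open valence. One ring neighbour of C4 bears the oxygen of the allyl ether, and the other bears a five-membered heterocycle with an acetyl group on one of its nitrogens. A methoxy group sits on the ring carbon next to the one bearing the ether oxygen. In kind, the step is a five-membered ring closure by an aryl radical on an allyl group. The product holds a new five-membered ring, made of two benzene carbons, the ether oxygen, the methylene carbon of the ether and the inner alkene carbon. C1-C4 is the new bond. C7-C1 becomes single, and C7 becomes a methylene end with an open valence outside the new ring. The reactant has C7-C1 of length 1.32 Å in the path's first minimum. How close do C1 and C4 stand at the saddle point, and what is the C7-C1 distance there? The transition state shows C1-C4 of length 2.33 Å at the transition state and a C7-C1 distance of 1.34 Å at the saddle. The product has C1-C4 at 1.52 Å at the product end of the path and a C7-C1 distance of 1.49 Å at the path's end. What, then, does the step cost, and where does it finish? From here on, numbers mean gas-phase free energy (low modes treated after Grimme, at 298 K and 1 atm), measured from the path's first minimum. A neural network potential named OrbMol v2 provided coordinates and energies. This step has a barrier of 3.3 kcal/mol. It comes out with a reaction energy of -33.3 kcal/mol, between the two end minima. One starting conformer underlies the barrier. The potential mimics ωB97M-V/def2-TZVPD.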